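Two molecules go in and one ring comes out: `Clc1cccc(/[CH:8]=[S+:5]/[O-:3])c1.C[C:1]#[C:9]C=O>>C[C:1]1=[C:9](C=O)[C@@H:8](c2cccc(Cl)c2)[S:5][O:3]1`. On first sight of these structures the forecaster reasoned that the aldehyde on C9 would make the remote alkyne carbon C1 the most electrophilic site. The forecaster reasoned that O3 would be the nucleophilic end, since it carries the formal negative charge. It thought that C8 would be comparatively tied up with the sulfur. The forecaster expected the carbon-oxygen distance to be clearly shorter than the carbon-carbon one at the transition state. A length for each of the two bonds was guessed from that picture.

What about the cost of getting there? The forecaster judged that reactive partners and a good charge match should lower it. It argued that bending both alkyne substituents out of line should raise it again, and that lost freedom of motion should add to it. A figure for the barrier was guessed from that balance. The forecaster judged that one bond running ahead of the other and a strongly exothermic closure would leave the transition state central.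

A sceptic wants to know, before any number, what sort of step this is, and who brings which atoms to it. The step drawn here, read from left to right, is a 1,3-dipolar cycloaddition of a sulfine (a thiocarbonyl oxide) to an alkyne. Partner A is `[O-:3]/[S+:5]=[CH:8]/c1cccc(Cl)c1`, which bears O3, S5 and C8, and partner B is `C[C:1]#[C:9]C=O`, which bears C1 and C9.

Does the path stop at an intermediate on the way? The path runs in one stage. What marks its saddle point? The optimised structure carries a single imaginary frequency of 392i cm-1. How is that motion divided between the two new bonds? Of the stretching of the two forming bonds in the imaginary mode, C8-C9 makes up 34%, and of the stretching of the two forming bonds in the imaginary mode, O3-C1 makes up 66%.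

A distance for each forming bond is the next thing needed. The saddle point has C8-C9 measuring 2.39 Å at the transition state; the forecast of 2.45 Å for C8-C9 was 0.06 Å too long, which counts as a hit. The carbon-oxygen bond comes next, and the same structure has O3-C1 measuring 1.97 Å. The forecast of 2.05 Å for O3-C1 was 0.08 Å too long, which counts as a hit. What can those distances be measured against? The closed ring has C8-C9 measuring 1.52 Å at the product end of the path and O3-C1 measuring 1.34 Å.

Energies are the next question, and they need a convention: the level is ωB97M-V/def2-TZVP//B3LYP-D3(BJ)/def2-SVP in the gas phase and the energies are given in enthalpy, unless something else is named; a barrier is counted from the separated molecules. What is the balance of the step as a whole? The calculation arrives at a -57.4 kcal/mol reaction energy in enthalpy between the separate, relaxed molecules of the two sides at ωB97M-V/def2-TZVP//B3LYP-D3(BJ)/def2-SVP in the gas phase. How high is the pass, and does the answer hang on the method? On the geometries optimised at B3LYP-D3(BJ)/def2-SVP, the saddle point's and those of the minima on both sides, the barrier in enthalpy above the separated molecules in the gas phase comes to 5.8 kcal/mol at B3LYP-D3(BJ)/def2-SVP, 6.1 kcal/mol at B3LYP-D3(BJ)/6-31G(d), 13.6 kcal/mol at B3LYP-D3(BJ)/def2-TZVP, 10.8 kcal/mol at ωB97X-D/def2-SVP and 15.6 kcal/mol at ωB97M-V/def2-TZVP. The blind forecast of 17.0 kcal/mol for the barrier in enthalpy above the separated molecules at ωB97M-V/def2-TZVP//B3LYP-D3(BJ)/def2-SVP in the gas phase was 1.4 kcal/mol too high, which counts as a hit.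

Can a surrounding medium move that number? Two continuum models give an answer, one for each of two solvents. Going from the gas phase to the SMD (solvation model based on density) continuum model of acetonitrile at B3LYP-D3(BJ)/def2-SVP, in electronic energy, raises the barrier, counted from the separated molecules, by 3.2 kcal/mol. Going from the gas phase to the SMD (solvation model based on density) continuum model of toluene at B3LYP-D3(BJ)/def2-SVP, in electronic energy, raises the barrier, counted from the separated molecules, by 2.4 kcal/mol.

Which pairing of frontier orbitals is open to the two partners? The gap from the HOMO of partner A to the LUMO of partner B at B3LYP-D3(BJ)/def2-SVP, 4.6 eV, and the gap from the HOMO of partner B to the LUMO of partner A at B3LYP-D3(BJ)/def2-SVP, 4.5 eV, are about the same. Orbitals alone leave open where the charge actually goes, and the definitions have to be fixed before that can be asked: the charges are IAO charges and the bond orders are of Wiberg's kind, in the IAO basis, at B3LYP-D3(BJ)/def2-SVP. Partner A has given up 0.05 e of charge at the transition state, and partner B has taken up 0.05 e of charge at the transition state. Atom by atom, the path shows a charge of -0.79 e on O3 at the reactant end of the path and a charge of -0.67 e on O3 at the transition state. Beside it stands the other end of partner A, with a charge of -0.37 e on C8 at the reactant end of the path and a charge of -0.26 e on C8 at the transition state.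

How far have the bonds come at the saddle point? The bond order of C8-C9 at the transition state, 0.25, is smaller than that of O3-C1, 0.38. C8-C9 stands at 25% of its change in bond order at the transition state, and O3-C1 stands at 33% of its change in bond order. The older bonds need checking as well, and the same structure has a bond order of 1.34 for C8-S5, a bond order of 2.32 for C9-C1 and a bond order of 1.11 for O3-S5. One question is left, the position of the saddle point along the path. The two forming bonds have made 29% of their change in bond order on average, with a synchronicity of 0.85 at the transition state. The blind forecast that the transition state would be central does not hold: the transition state is early.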